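The forecaster thought first of the lactone bridge across the six-membered ring. The step as drawn runs `O=[C:3]1[C@H:11]2[CH:10]=[C:9](c3ccccc3)[C@@H:2]([O:6]1)[C:1](CO)=[CH:7]2>>O=[C:3]=[O:6].OC[c:1]1[cH:2][c:9](-c2ccccc2)[cH:10][cH:11][cH:7]1`. The step drawn here, read from left to right, is a retro-Diels-Alder loss of carbon dioxide from the bicyclic adduct of a 2-pyrone and an alkyne.

In the reactant, C3 carries the carbonyl oxygen and is joined to C11 on one side and to O6 on the other, and O6 is joined to C2. C11 and C2 are the two bridgeheads of the six-membered ring, whose other four atoms are C10, C9, C1 and C7. That ring holds two double bonds, C10-C9 and C7-C1. C9 bears the phenyl group and C1 the hydroxymethyl group. The two bonds that break are C11-C3 and C2-O6. C3 and O6 leave as carbon dioxide, and the six-membered ring ends as a benzene ring with both of its substituents in place.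

The forecaster reasoned that two very stable fragments would give the step a large driving force. It expected the new benzene ring to be developing already at the transition state. The forecaster reasoned that this gain and the weak carbon-oxygen bond would hold the barrier down. It guessed a single figure for that barrier. The forecaster judged C2-O6 the weaker and more polar of the two breaking bonds. It expected that bond to be clearly stretched at the saddle point, and it expected C11-C3 to be the longer of the two, since carbon-carbon bonds should stretch further in absolute terms in a transition state of this kind. The forecaster concluded that the strong exothermicity would favour an early saddle point. It thought both bonds would be stretched only in part at that point, and it judged the transition state early.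

How high is the climb? For the calculation, what follows is electronic energy at ωB97M-V/def2-TZVP on geometries from B3LYP-D3(BJ)/def2-SVP in the gas phase wherever nothing else is named, with each barrier counted from the minimum at the reactant end of the path. On the geometries optimised at B3LYP-D3(BJ)/def2-SVP, the saddle point's and those of the minima on both sides, the barrier in electronic energy above the minimum at the reactant end of the path in the gas phase comes to 15.5 kcal/mol at B3LYP-D3(BJ)/def2-SVP, 14.7 kcal/mol at B3LYP/6-31G(d), 21.2 kcal/mol at M06-2X/6-31G(d), 19.2 kcal/mol at PBE0-D3(BJ)/def2-SVP and 20.0 kcal/mol at ωB97M-V/def2-TZVP. The blind forecast of 27.0 kcal/mol for the barrier in electronic energy above the minimum at the reactant end of the path at ωB97M-V/def2-TZVP//B3LYP-D3(BJ)/def2-SVP in the gas phase lies 7.0 kcal/mol over the calculated value. For the step as a whole, the calculation returns a -46.7 kcal/mol reaction energy in electronic energy between the minima at the two ends of the path at ωB97M-V/def2-TZVP//B3LYP-D3(BJ)/def2-SVP in the gas phase.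

And how long are the two breaking bonds at the saddle point? For the carbon-carbon bond, the optimised structures have a C11-C3 distance of 1.55 Å at the reactant end of the path and a C11-C3 distance of 1.74 Å at the transition state. The forecast of 2.20 Å for C11-C3 is 0.46 Å longer than the calculated value. The carbon-oxygen bond shows a C2-O6 distance of 1.46 Å at the reactant end of the path and a C2-O6 distance of 1.93 Å at the transition state. The forecast of 2.10 Å for C2-O6 is 0.17 Å longer than the calculated value. The guess that C11-C3 would be the longer of the two does not hold: C2-O6 is the longer at the saddle point.

How far have the bonds come at that point? Here bond orders are Wiberg bond orders in the IAO basis and charges are IAO charges, at B3LYP-D3(BJ)/def2-SVP. The two breaking bonds stand at a C11-C3 bond order of 0.65 at the transition state and a C2-O6 bond order of 0.45. The ring bonds at C11 come to a C11-C10 bond order of 1.11 and a C11-C7 bond order of 1.10. Those at C2 come to a C9-C2 bond order of 1.14 and a C2-C1 bond order of 1.15. The drawn double bonds of the ring show a C10-C9 bond order of 1.63 and a C7-C1 bond order of 1.68. The departing unit of carbon dioxide has an O6-C3 bond order of 1.39. The saddle point carries a single imaginary frequency of 569i cm-1. In that mode, C11-C3 makes up 45% of the stretching of the two breaking bonds in the imaginary mode, and C2-O6 makes up 55% of the stretching of the two breaking bonds in the imaginary mode. C11-C3 has made 28% of its change in bond order at the transition state, and C2-O6 has made 50% of its change in bond order. On average the two breaking bonds stand at 39% of their change in bond order. The blind forecast that the transition state would be early holds: the saddle point is early.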